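In `Fc1cccc([N:4]=[N+:6]=[N-:2])c1.C[C:7](C)=[CH2:8]>>C[C:7]1(C)[N:4](c2cccc(F)c2)[N:6]=[N:2][CH2:8]1`, two bonds have to be made, N4-C7 and N2-C8, and no bond has to be broken outright. N4-N6 drops to a single bond, and C7-C8 drops to a single bond. N2-N6 is drawn as a double bond on both sides of the arrow. The azide is a chain of three nitrogen atoms. N4 is the inner end of that chain and is attached to a benzene ring; N6 stands in the middle with a formal positive charge; N2 is the free end with a formal negative charge. The benzene ring bears a fluorine atom meta to N4. The alkene has two carbons of different kinds: C7 bears two methyl groups, and C8 is a methylene end. Each end of the azide chain meets one alkene carbon. As drawn, N4 goes to C7, and N2 goes to C8. The nitrogen that bears the aryl group therefore ends up bonded to the carbon with the two methyl groups, and the free nitrogen end ends up bonded to the methylene carbon. At the transition state, the reacting atoms N2, N4, N6, C7 and C8 form a ring of five atoms. The drawn product is a five-membered ring of three nitrogen atoms and two carbon atoms. In that product, N4 has three single bonds, to the aryl group, to N6 and to C7. C8 stands between C7 and N2, and the product is drawn with no formal charges. The fluorine atom, the benzene ring and the two methyl groups keep all their bonds through the step.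

No structure was relaxed in a solvent: each number there rests on single points at the gas-phase geometries and is set against the gas phase; energies are electronic, at B3LYP-D3(BJ)/def2-SVP, the barrier counted from the complex of the two partners; 0.5 kcal/mol or less counts as about the same. The calculation finds a barrier of 19.9 kcal/mol in the gas phase. For acetonitrile, the conductor-like model lowers the barrier by 0.2 kcal/mol; SMD lowers it by 1.2 kcal/mol: the first counts as about the same as in the gas phase. For toluene, the conductor-like model lowers the barrier by 0.1 kcal/mol; SMD lowers it by 1.2 kcal/mol: the first counts as about the same as in the gas phase. Between the two solvents in the conductor-like model the barrier differs by 0.1 kcal/mol, which counts as about the same. Charges are IAO charges. The labelled atoms are N2, N4 and N6 of the azide chain and C7 and C8 of the alkene: at them N4-C7 and N2-C8 form, N4-N6 drops to a single bond, C7-C8 drops to a single bond, and N2-N6 is drawn double on both sides. The labelled atoms bear 0.23 e less charge, whatever its sign, at the transition state than at the reactant end of the path. Of every 100 of the 7,221 steps computed alike whose labelled atoms bear over 0.10 e less charge, signs aside, at the transition state, acetonitrile in the conductor-like model lowers the barrier in 31, leaves it about the same in 37 and raises it in 32: this step is one of the 37 with about the same barrier; in SMD acetonitrile lowers this step's barrier.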